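`CO[C:6](=O)[C@:5]1(C)[CH:3]=[CH:2][CH:4]=[C:9]1Br>>CO[C:6](=O)[C@H:3]1[C:5](C)=[C:9](Br)[CH:4]=[CH:2]1`

`CO[C:6](=O)[C@@:5]1(C)[CH:3]=[CH:2][CH:4]=[C:9]1OC(C)C>>CO[C:6](=O)[C@@H:3]1[C:5](C)=[C:9](OC(C)C)[CH:4]=[CH:2]1`

As drawn, from left to right, either reaction is a [1,5]-sigmatropic shift of an acyl group around a cyclopentadiene ring.

The single change between the two structures is the group on C9: the bromo member has a bromine atom there, and the isopropoxy member has an isopropoxy group bound through its oxygen. Each reactant is a ring of five carbon atoms with two double bonds in it. C5 is the ring carbon with no double bond, and it carries a methyl group and the ester group, attached through the ester carbon C6. From C5 the ring runs through C3, C2, C4 and C9 and back to C5, with double bonds at C3-C2 and C4-C9. In both reactions C6-C5 breaks and C6-C3 forms, and the ester group ends up on the neighbouring ring carbon. C5-C9 rises to a double bond, and so does C2-C4. C3-C2 drops to a single bond, and so does C4-C9. The changed group sits on C9, right next to C5, the atom that loses the ester group, and two bonds away from C3, the atom that gains it. Each product is again a cyclopentadiene: C3 holds a hydrogen and the ester group, C5 holds the methyl group, and C9 keeps its bromine atom or isopropoxy group.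

The geometries come from B3LYP-D3(BJ)/def2-SVP for both levels; a barrier means, for both members, the height above the reactant at its lowest located minimum; two barriers that lie 1.0 kcal/mol or less apart count as too close to call; all barriers here are electronic energies in the gas phase.

At B3LYP-D3(BJ)/def2-SVP, the bromo member has a barrier of 29.2 kcal/mol and the isopropoxy member one of 29.6 kcal/mol; the gap, 0.4 kcal/mol, is too close to call.

For the bromo member the barrier at ωB97M-V/def2-TZVP is 31.2 kcal/mol, for the isopropoxy member it is 32.4 kcal/mol: the two lie 1.2 kcal/mol apart, and the bromo member has the lower barrier.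

The barriers move by +2.0 kcal/mol for the bromo member and by +2.8 kcal/mol for the isopropoxy member between B3LYP-D3(BJ)/def2-SVP and ωB97M-V/def2-TZVP; taken as the isopropoxy member's barrier less the bromo member's, the gap is +0.4 kcal/mol at B3LYP-D3(BJ)/def2-SVP and +1.2 kcal/mol at ωB97M-V/def2-TZVP, a move of 0.8 kcal/mol.

Among 119 counted pairs that 98 reactions of the class form, the median size of a barrier's move is 1.3 kcal/mol, that of a gap's move 0.4 kcal/mol; 0.8 kcal/mol or less is the move of eight gaps in ten; taken over the 33 pairs whose gap is called at B3LYP-D3(BJ)/def2-SVP: the same order at ωB97M-V/def2-TZVP in 23, the other order in none, too close to call in 10; this pair is among those counted.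

As for a further pair of this class, take the gap at B3LYP-D3(BJ)/def2-SVP as the estimate of the gap at ωB97M-V/def2-TZVP, usually to within 0.8 kcal/mol; a barrier by itself moves by 1.3 kcal/mol in the median, at least twice as far as a gap (0.4 kcal/mol); these numbers leave aside how near either level comes to the truth.

This pair's gap moves by 0.8 kcal/mol, within the allowance of 0.8 kcal/mol; the order of the two is too close to call at B3LYP-D3(BJ)/def2-SVP and called at ωB97M-V/def2-TZVP, with the bromo member the lower.

How often such an estimate holds was counted on some computed cases of the class; for further cases it may hold less often.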